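`CC[C:1]1=[CH:7][CH2:8][O:9][S@@:3](=O)[CH2:4]1`

An ethyl group on C1 and an oxo oxygen on S3 stand at the reacting atoms of `CC[C:1]1=[CH:7][CH2:8][O:9][S@@:3](=O)[CH2:4]1>>CC[C:1]([CH:7]=[CH2:8])=[CH2:4].O=[S:3]=[O:9]`. As drawn, from left to right, this step is a retro-hetero-Diels-Alder loss of sulfur dioxide from a sultine to a diene. The reactant is a six-membered ring with one carbon-carbon double bond, C1-C7; C4 and C8 are its two methylene carbons, and S3 is a stereocentre as drawn. The product side holds two separate molecules, the open-chain diene `[CH2:8]=[CH:7][C:1](=[CH2:4])CC` and sulfur dioxide `O=[S:3]=[O:9]`. Two ring bonds are gone, C4-S3 and C8-O9, and the ring is open. No pair of atoms that stood unbonded in the reactant is bonded on the product side. C4-C1 rises to a double bond, C7-C8 rises to a double bond, and C1-C7 drops to a single bond. The ethyl group stands on C1, an inner carbon of the diene, with C4 and C8 as its two terminal methylene carbons. O9-S3 rises to a double bond, and the stereocentre at S3 is lost: O9 and the oxo oxygen are the two alike oxygens of sulfur dioxide. Both reaction energies are differences between the separate, relaxed molecules of the two sides, product side less reactant side; throughout this class one molecule becomes two; geometries, harmonic frequencies and energies are all computed at B3LYP-D3(BJ)/def2-SVP in the gas phase; free energies are for ideal gases at 298.15 K, each species at 1 atm. The correction of this step is -15.7 kcal/mol: its reaction energy is 16.0 kcal/mol in electronic energy and 0.3 kcal/mol in free energy. One molecule ends as two, so vibration has turned into free motion: the entropy term alone comes to -13.3 kcal/mol; the remaining -2.4 kcal/mol of the correction comes from zero-point energy and thermal enthalpy. Across all classes, over 8,144 computed steps in which one molecule becomes two (none larger than 24 non-hydrogen atoms), the corrections centre on a median of -15.1 kcal/mol, with four in five between -17.1 kcal/mol and -13.3 kcal/mol; a step of an unknown class can go by this: take 15.1 kcal/mol off its electronic reaction energy, give or take 2.0 kcal/mol. That margin comes from the steps counted, most of which lose a small molecule, and does not hold for every class: many steps that split a molecule take off about 18 kcal/mol. -16.3 kcal/mol is the median correction of 326 counted steps of this one class; four in five of them lie from -17.0 kcal/mol to -15.7 kcal/mol; this step lies at the upper end of that range. For a further step of the class: take 16.3 kcal/mol off its electronic reaction energy to obtain the one in free energy; margin 0.7 kcal/mol, as far as that range reaches from the median; both margins are on the correction between the two kinds of energy, neither on the level's own error. For this step the coarser estimate is 0.9 kcal/mol, the computed value 0.3 kcal/mol: 0.6 kcal/mol away, inside the coarser rule's margin of 2.0 kcal/mol. By the class's median, 16.0 kcal/mol less 16.3 kcal/mol, the estimate for this step is -0.3 kcal/mol: a gap of 0.6 kcal/mol to the computed 0.3 kcal/mol, inside the class's margin of 0.7 kcal/mol; here the two rules come equally near. Oxidised sulfur needs a larger basis than def2-SVP. This step's electronic reaction energy is better taken from ωB97M-V/def2-TZVP, which on the same geometries gives +9.8 kcal/mol. In free energy that makes -5.9 kcal/mol, which is downhill, not uphill.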